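On the ring of `C[c:3]1[n:1][cH:10][cH:6][n:2][n:11]1`, C3 bears the methyl group and is bonded to N1 and N11, while C6 bears a hydrogen and is bonded to N2 and C10. The ring as drawn has six members, three of them nitrogen. In `[CH2:4]=[CH:7]C(=O)OC`, C7 bears the ester group and C4 is the methylene end of the double bond. C3 and C6 are separated by two atoms on either side of the ring: N1 and C10 on one side, N11 and N2 on the other. Two bonds form, C3-C4 and C6-C7, and each joins a ring carbon to an alkene carbon. The product `COC(=O)[C@H:7]1[CH2:4][C@:3]2(C)[N:1]=[CH:10][C@H:6]1[N:2]=[N:11]2` is bicyclic, and three bridges link C3 and C6 in it: C4 and C7, N11 and N2, N1 and C10. C4-C7 drops to a single bond. N11-N2 rises to a double bond and N1-C10 rises to a double bond, while C3-N11, N2-C6, C3-N1 and C10-C6 each drop to a single bond.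

From these structures one would expect the methyl-bearing C3 between its two nitrogens to be the more electron-poor terminus. The forecaster mistook C7 with its ester group for the weaker nucleophile, though in an acrylate the terminal C4 is the electrophilic end, and so expected C4 to be the better partner for C3. The forecaster reasoned that C3-C4 would therefore change before C6-C7 along the path. An intermediate should not appear, and the forecaster concluded that the path would run in one stage. The forecaster pictured the forming bonds as still long at the saddle point and judged that the transition state would be central. The acrylate would be only mildly activated, and the methyl group on C3 should dampen the demand for electrons. The forecaster inferred a figure for the barrier from these two effects.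

The path itself comes next. Unless something else is named, an energy here is an electronic energy at B3LYP-D3(BJ)/def2-SVP in the gas phase, and a barrier is counted from the complex of the two partners. Charges are IAO charges and bond orders are Wiberg bond orders in the IAO basis. What there is to look at in the molecule is the pair of carbon-carbon contacts between the ring and the alkene. At 3% of the stretch of the path in which the bonds change the electronic energy at B3LYP-D3(BJ)/def2-SVP in the gas phase is 8.9 kcal/mol above the complex of the two partners, with C3-C4 at 2.57 Å (bond order 0.06), C6-C7 at 2.66 Å (0.05).

Where does the transition state lie? The transition state lies at 54% of the stretch of the path in which the bonds change. The climb to this saddle point comes out as a barrier of 23.0 kcal/mol in electronic energy above the complex of the two partners at B3LYP-D3(BJ)/def2-SVP in the gas phase. The same saddle point carries a barrier of 24.1 kcal/mol in electronic energy above the complex of the two partners at ωB97M-V/def2-TZVP//B3LYP-D3(BJ)/def2-SVP in the gas phase. For the height of the climb, the blind forecast of 22.0 kcal/mol for the barrier in electronic energy above the complex of the two partners at B3LYP-D3(BJ)/def2-SVP in the gas phase was 1.0 kcal/mol too low, which counts as a hit. The blind forecast that the transition state would be central holds: judged by how far the bond changes have come, the transition state is central. The forecast that the path would run in one stage holds: along the path the bonds change in one stage.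

Do the two new bonds change in one sweep or one after the other? The place on the path where each bond has covered its mark gives the answer. C3-C4 reaches half of its change at 57% of the stretch of the path in which the bonds change, and C6-C7 reaches half of its change at 61% of that stretch. As to the sequence, the blind forecast that C3-C4 would change before C6-C7 along the path stays open: the calculation does not settle it.

Toward the product end of the path, the same two contacts are the ones to read once more. At 96% of the stretch of the path in which the bonds change the electronic energy at B3LYP-D3(BJ)/def2-SVP in the gas phase is 0.5 kcal/mol above the complex of the two partners, with C3-C4 at 1.64 Å (bond order 0.89), C6-C7 at 1.73 Å (0.84).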